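How close can somebody come to the barrier and the transition state of this step with nothing but the structures to look at?

Start with what the forecaster could see: the structures, the bonds that change, the level and the medium. What the forecaster could not see was any energy, length or charge from the calculation. The step as drawn is `CC(=O)OCC[S:1]C.C#C[CH2:7][Br:6]>>C#C[CH2:7][S@+:1](C)CCOC(C)=O.[Br-:6]`. The step drawn here, read from left to right, is a bimolecular alkylation of a sulfide by an alkyl halide to a sulfonium salt. To keep the two molecules apart by name, partner A is `C[S:1]CCOC(C)=O`, which bears S1, and partner B is `C#C[CH2:7][Br:6]`, which bears Br6 and C7. Now read the structures. S1 carries a methyl group and a two-carbon chain that ends at the ester group. C7 is a methylene carbon between Br6 and a terminal alkyne. S1-C7 forms and C7-Br6 breaks.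

From there the forecaster started to reason. It judged the ester group too remote to weaken the sulfur much as a nucleophile. It reasoned that the triple bond next to C7 would activate the carbon-bromine bond toward displacement. The forecaster argued that two neutral molecules going to an ion pair would separate charge, and that the polar continuum would stabilise this separation. The forecaster assumed that bringing two molecules together would carry an entropic cost. From these points it concluded on a figure for the barrier in free energy.

For the geometry, the forecaster expected C7-Br6 to be stretched well beyond its normal length. S1-C7 should still be considerably longer than in the finished sulfonium salt. The forecaster concluded that the transition state would be central.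

Now let us turn to the calculation, and take one thing at a time. The level is B3LYP-D3(BJ)/ma-def2-SVP (with p functions on hydrogen) in a conductor-like polarizable continuum model of acetonitrile and the energies are given in free energy (low modes after Grimme, 1 atm), unless something else is named; a barrier is counted from the separated molecules; the geometries were optimised in that medium too. For the step as a whole, the calculation sets a 0.0 kcal/mol reaction energy in free energy (low modes after Grimme, 1 atm) between the separate, relaxed molecules of the two sides at B3LYP-D3(BJ)/ma-def2-SVP (with p functions on hydrogen) in a conductor-like polarizable continuum model of acetonitrile. The climb divides into the distortion of each partner and their interaction: the 1.7 kcal/mol of electronic energy to distort partner A, the 19.2 kcal/mol of electronic energy to distort partner B and the electronic interaction energy of -14.8 kcal/mol between them add up to the barrier of 6.1 kcal/mol in electronic energy above the separated molecules at B3LYP-D3(BJ)/ma-def2-SVP (with p functions on hydrogen) in a conductor-like polarizable continuum model of acetonitrile. Compare the two partners here: the electronic distortion energy of partner A at B3LYP-D3(BJ)/ma-def2-SVP (with p functions on hydrogen) in a conductor-like polarizable continuum model of acetonitrile, 1.7 kcal/mol, is smaller than that of partner B, 19.2 kcal/mol. For the height that matters to our question, the calculation gives a 19.6 kcal/mol barrier in free energy (low modes after Grimme, 1 atm) above the separated molecules at B3LYP-D3(BJ)/ma-def2-SVP (with p functions on hydrogen) in a conductor-like polarizable continuum model of acetonitrile. The blind forecast of 22.0 kcal/mol for the barrier in free energy (low modes after Grimme, 1 atm) above the separated molecules at B3LYP-D3(BJ)/ma-def2-SVP (with p functions on hydrogen) in a conductor-like polarizable continuum model of acetonitrile was 2.4 kcal/mol too high.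

Next, the path itself. Along the path the bonds change in one stage. Take the bond that breaks. The path opens with C7-Br6 at 2.00 Å at the reactant end of the path, and next comes C7-Br6 at 2.58 Å at the transition state. The forecast of 2.50 Å for C7-Br6 was 0.08 Å too short, which counts as a hit. Now take the new bond, where the optimised structures have S1-C7 at 2.55 Å and S1-C7 at 1.85 Å at the product end of the path. The blind forecast of 2.40 Å for S1-C7 at the transition state was 0.15 Å too short, which counts as a hit.

That leaves the look of the transition state, and for it we need two more measures: by bond order is meant the Wiberg bond order in the IAO basis, by charge the IAO charge. Begin with the charges. Bromine carries -0.11 e on Br6 at the reactant end of the path and -0.62 e on Br6 at the transition state. Sulfur carries 0.04 e on S1 at the reactant end of the path and 0.28 e on S1 at the transition state. Per molecule, partner A has given up 0.34 e of charge at the transition state, and partner B has taken up 0.34 e of charge at the transition state. Then the bonds themselves: the calculation has S1-C7 with a bond order of 0.34 at the transition state and C7-Br6 with a bond order of 0.40. Measured against the two ends of the path, S1-C7 stands at 36% of its change in bond order, and C7-Br6 stands at 58% of its change in bond order. On average the two forming and breaking bonds stand at 47% of their change in bond order. The blind forecast that the transition state would be central holds: this is a central transition state. B3LYP-D3(BJ)/ma-def2-SVP puts this step's electronic barrier too low: on the same geometries ωB97M-V/def2-TZVP gives 15.2 kcal/mol.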